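Which groups sit on or next to the reacting atoms in `C[Si:3](C)(C)[O:9]/[CH:5]=[CH:7]\[CH:1]=[N:4]\C(F)(F)F>>C[Si:3](C)(C)[N:4](C(F)(F)F)/[CH:1]=[CH:7]\[CH:5]=[O:9]`? Si3 carries three methyl groups, and its fourth bond goes to O9. O9 is attached to C5 at one end of an open chain. N4 stands at the other end of that chain and bears a trifluoromethyl group. Between O9 and N4 lie C5, C7 and C1, and each of these three carbons carries one hydrogen and no other substituent. Neither structure holds a ring, and both are neutral as drawn.

As drawn, from left to right, this step is a 1,5-shift of a silyl group from oxygen to nitrogen.

What does the chain look like at the start? Read from oxygen to nitrogen, it has a single bond C5-O9, a double bond C7-C5, a single bond C1-C7 and a double bond N4-C1.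

Which bonds to silicon change? O9-Si3 breaks and N4-Si3 forms. The three methyl groups remain on Si3 throughout, and the trifluoromethyl group remains on N4.

What happens along the chain? C5-O9 rises to a double bond. C7-C5 drops to a single bond. C1-C7 rises to a double bond. N4-C1 drops to a single bond. All four of these changes belong to the same step as the change at silicon.

What is new in the product, `C[Si:3](C)(C)[N:4](/[CH:1]=[CH:7]\[CH:5]=[O:9])C(F)(F)F`? C5 is now the carbon of an aldehyde group, with O9 as its oxygen, and N4 now bears the trimethylsilyl group beside its trifluoromethyl group.

B3LYP-D3(BJ)/def2-SVP, gas phase, for energies, geometries and harmonic frequencies alike; in this class one molecule passes through the saddle point, and both barriers count from the reactant at its lowest located minimum. The energy that vibrations keep at absolute zero, the zero-point energy, differs between starting point and saddle point: that difference is added. In electronic energy 15.8 kcal/mol, with zero-point energy 16.1 kcal/mol: this reaction's correction comes to +0.3 kcal/mol. Four in five of 46 counted reactions of the class show a correction from +0.3 kcal/mol to +0.9 kcal/mol, median +0.5 kcal/mol. Adding 0.5 kcal/mol to the electronic barrier of each of these reactions gave the one with zero-point energy to within 0.4 kcal/mol in at least four cases in five: the margin to keep. Here: 15.8 kcal/mol plus 0.5 kcal/mol makes 16.3 kcal/mol, against 16.1 kcal/mol computed: 0.2 kcal/mol apart, inside the margin.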